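I start with what is drawn. One molecule is `C[Si](C)(C)[N:4]=[N+:2]=[N-:1]`. It carries three nitrogens in a row, and N4 bears the trimethylsilyl group. N2 sits in the middle with a formal positive charge. N1 is the open end, with a formal negative charge. The other molecule is `[CH2:8]=[CH:3][N+](=O)[O-]`. Its double bond joins C3 and C8. C3 bears the nitro group and one hydrogen. C8 is a plain methylene end.

Now the product, `C[Si](C)(C)[N:4]1[CH2:8][C@@H:3]([N+](=O)[O-])[N:1]=[N:2]1`. I read it atom by atom. N4 is now bonded to C8, so N4-C8 forms. N1 is now bonded to C3, so N1-C3 forms. Two bonds form and none breaks. C8-C3 drops to a single bond, and so does N2-N4. The silyl group stays on N4 and the nitro group stays on C3. C3 becomes a stereocentre. The drawn product holds a ring of five atoms.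

With labels the whole step is `C[Si](C)(C)[N:4]=[N+:2]=[N-:1].O=[N+]([O-])[CH:3]=[CH2:8]>>C[Si](C)(C)[N:4]1[N:2]=[N:1][C@H:3]([N+](=O)[O-])[CH2:8]1`. At the saddle point the reacting atoms N4, N2, N1, C3 and C8 form a ring of five atoms.

What is still open? How high is the barrier? How does the number differ when the level is changed? I need a convention before any energy: energies are given in electronic energy at B3LYP-D3(BJ)/def2-SVP in the gas phase, unless something else is named, and a barrier is counted from the separated molecules.

I take the geometry's own level as the starting point. For this step the calculation gives a barrier of 11.0 kcal/mol in electronic energy above the separated molecules at B3LYP-D3(BJ)/def2-SVP in the gas phase. The two sides are separated by a reaction energy in electronic energy between the separate, relaxed molecules of the two sides at B3LYP-D3(BJ)/def2-SVP in the gas phase that comes to -21.4 kcal/mol.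

Next I keep these structures and take the level whose name lacks the dispersion term. The single points yield a barrier of 18.6 kcal/mol in electronic energy above the separated molecules at B3LYP/def2-SVP//B3LYP-D3(BJ)/def2-SVP in the gas phase. As for the shift, in electronic energy in the gas phase, the change from B3LYP-D3(BJ)/def2-SVP to B3LYP/def2-SVP//B3LYP-D3(BJ)/def2-SVP raises the barrier, counted from the separated molecules, by 7.6 kcal/mol. Here I also find a reaction energy in electronic energy between the separate, relaxed molecules of the two sides at B3LYP/def2-SVP//B3LYP-D3(BJ)/def2-SVP in the gas phase that comes to -14.7 kcal/mol.

Then the remaining level, with another name for both method and basis set. On these same structures I get a barrier of 18.2 kcal/mol in electronic energy above the separated molecules at M06-2X/def2-TZVP//B3LYP-D3(BJ)/def2-SVP in the gas phase. For the reaction as a whole there is a reaction energy in electronic energy between the separate, relaxed molecules of the two sides at M06-2X/def2-TZVP//B3LYP-D3(BJ)/def2-SVP in the gas phase that comes to -20.7 kcal/mol. And against the starting level, in electronic energy in the gas phase, the change from B3LYP-D3(BJ)/def2-SVP to M06-2X/def2-TZVP//B3LYP-D3(BJ)/def2-SVP raises the barrier, counted from the separated molecules, by 7.2 kcal/mol.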